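`C=[C:7](C)[C:5](=O)[NH:2]C(N)O`

Before any number is trusted, it helps to say what the number has to answer. The ring comes first: the reacting atoms N2, H2, C7 and C5 form a ring of four atoms at the transition state. In the reactant `C=[C:7](C)[C:5](=O)[NH:2]C(N)O` three sides of that ring are already bonds as drawn: H2 sits on N2, N2 is joined to the carbonyl carbon C5, and C5 carries the alkene carbon C7. The fourth side, between C7 and H2, is open.

The products are `NC(O)[N:2]=[C:5]=O` and `C=[CH:7]C`. Reading one side against the other gives the list of changes. C7-H2 forms. N2-H2 breaks. C5-C7 breaks. N2-C5, drawn single in the amide, rises to a double bond in the isocyanate. The hydrogen thus crosses the ring from nitrogen to carbon, and the molecule comes apart into two.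

What has to be known? Where on the path does the transition state lie? How high is it? Do the two breaking bonds stand equally advanced there, or is one in front? And does the path have one stage or several? None of this can be read from the drawings.

Two conventions are needed ahead of the numbers. On the bonds, the bond orders are of Wiberg's kind, in the IAO basis. On the energies, energies are given in electronic energy at B3LYP-D3(BJ)/def2-SVP in the gas phase, unless something else is named, and a barrier is counted from the minimum at the reactant end of the path.

Start near the reactant end and look at the open side of the ring, at how distant H2 still is from C7, and at the three bonds on the list. In the calculation, at 3% of the stretch of the path in which the bonds change the electronic energy at B3LYP-D3(BJ)/def2-SVP in the gas phase is 26.0 kcal/mol above the minimum at the reactant end of the path, with C7-H2 at 1.98 Å (bond order 0.02), N2-H2 at 1.04 Å (0.85), C5-C7 at 1.64 Å (0.87).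

The next thing to ask about is the top of the path. As for its place, the transition state comes at 32% of the stretch of the path in which the bonds change. A sceptic wants the molecule at that place and not only the position, and the optimised structures along the path supply it: at 32% of the stretch of the path in which the bonds change the electronic energy at B3LYP-D3(BJ)/def2-SVP in the gas phase is 77.6 kcal/mol above the minimum at the reactant end of the path, with C7-H2 at 1.26 Å (bond order 0.47), N2-H2 at 1.53 Å (0.25), C5-C7 at 1.72 Å (0.62). Which of the two breaking bonds has come further there? By the computed bond orders, at the transition state, C5-C7 is less advanced than N2-H2. Is this saddle point close to one end in character? Here judged by how far the bond changes have come, the transition state is central.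

Beyond the top, the thing to watch is the link between C5 and C7, the bond that still holds the two fragments as one molecule, beside the hydrogen now near carbon. On the product side of the summit, at 51% of the stretch of the path in which the bonds change the electronic energy at B3LYP-D3(BJ)/def2-SVP in the gas phase is 70.8 kcal/mol above the minimum at the reactant end of the path, with C7-H2 at 1.11 Å (bond order 0.72), N2-H2 at 1.76 Å (0.05), C5-C7 at 1.86 Å (0.39).

Is there any resting place on the way, a second hump to be counted? On that question, the path runs in one stage.

That leaves the height, and whether it depends on the method used for the energy. The path's own summit corresponds to a barrier of 77.6 kcal/mol in electronic energy above the minimum at the reactant end of the path at B3LYP-D3(BJ)/def2-SVP in the gas phase. A single-point energy on the same geometries yields a barrier of 80.4 kcal/mol in electronic energy above the minimum at the reactant end of the path at ωB97M-V/def2-TZVP//B3LYP-D3(BJ)/def2-SVP in the gas phase.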